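`O=c1o[cH:6][c:4](-c2ccccc2)[cH:1][cH:2]1.[CH:9]#[CH:5]>>O=C1O[C@H:6]2[C:4](c3ccccc3)=[CH:1][C@@H:2]1[CH:9]=[CH:5]2`

`O=c1o[cH:6][c:4](-c2ccccc2)[cH:1][cH:2]1.CO[C:9]#[CH:5]>>CO[C:9]1=[CH:5][C@H:6]2OC(=O)[C@@H:2]1[CH:1]=[C:4]2c1ccccc1`

The pair shown is made of two reactions of a single class: each time, from left to right as drawn, a Diels-Alder reaction of a 2-pyrone with an alkyne.

The hydrogen member and the methoxy member differ at one spot: C9 carries a hydrogen atom in the hydrogen member and a methoxy group, bound through its oxygen, in the methoxy member. On the left-hand side of each reaction stand two separate molecules: the same pyrone, with a phenyl group on C4, and an alkyne whose triple bond joins C9 and C5. On the right-hand side of each stands one molecule, a bicyclic lactone. It has two bonds that the left-hand side lacks: C2-C9 forms at one end of the alkyne, and C6-C5 forms at the other. These close a new six-membered carbon ring, running C2, C1, C4, C6, C5, C9, and the carbonyl carbon and ring oxygen of the pyrone now span C2 and C6 as a bridge. Within that ring, C2-C1 drops to a single bond, C4-C6 drops to a single bond, and C1-C4 rises to a double bond. C9-C5 is a triple bond on the left-hand side and a double bond on the right-hand side. No atom leaves. The changed group sits directly on an atom whose bonds change: on the left-hand side on the alkyne carbon C9, on the right-hand side on the ring carbon C9, which is bonded to C2 and doubly bonded to C5.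

The four numbers rest on the structures optimised at B3LYP-D3(BJ)/def2-SVP; only the level changes; the reaction energies stay electronic and in the gas phase; a reaction energy is, for both members, the difference between the separate, relaxed molecules of the two sides, left-hand side subtracted from right-hand side; two reaction energies within 1.0 kcal/mol of each other are too close to call; otherwise the more negative one is named as the lower.

At M06-2X/def2-TZVP the hydrogen member shows a reaction energy of -37.7 kcal/mol, the methoxy member one of -47.0 kcal/mol; the two differ by 9.3 kcal/mol, with the methoxy member the lower.

The hydrogen member's reaction energy at ωB97M-V/def2-TZVP amounts to -41.7 kcal/mol, the methoxy member's to -52.4 kcal/mol; the two differ by 10.7 kcal/mol, with the methoxy member the lower.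

Run the methoxy member's reaction forwards and the hydrogen member's backwards, on paper: the energy of that exchange is the methoxy member's reaction energy less the hydrogen member's.

The hydrogen member's reaction energy shifts by -4.0 kcal/mol between M06-2X/def2-TZVP and ωB97M-V/def2-TZVP; the methoxy member's shifts by -5.4 kcal/mol; the difference reads -9.3 kcal/mol at M06-2X/def2-TZVP and -10.7 kcal/mol at ωB97M-V/def2-TZVP and so changes by 1.4 kcal/mol.

From 320 reactions of this class 550 pairs were formed and counted: by size, reaction energies shift by 4.8 kcal/mol in the median and differences change by 0.5 kcal/mol; eight in ten differences change by no more than 0.8 kcal/mol; 435 pairs can be ranked at M06-2X/def2-TZVP, and at ωB97M-V/def2-TZVP the ranking is unchanged in 402, reversed in none and lost, as too close, in 33; this pair was itself counted for the class.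

Given a further pair from this class, take the difference as it stands at M06-2X/def2-TZVP and use that value at ωB97M-V/def2-TZVP: eight pairs out of ten stay within 0.8 kcal/mol; the ranking is kept in 402 of 435 ranked pairs; a difference changes by 0.5 kcal/mol in the median, a reaction energy on its own shifts by 4.8 kcal/mol: at least twice as much; whether either level is right in itself, these counts do not say.

In this pair the difference changes by 1.4 kcal/mol, outside the rule's 0.8 kcal/mol; the ranking is the same both times: the methoxy member lies lower at M06-2X/def2-TZVP and at ωB97M-V/def2-TZVP.

How often such an estimate holds was counted on some computed cases of the class; for further cases it may hold less often.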